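In `CC(C)C=[C:8]=[O:5]` the ketene carbon C8 is double-bonded to O5 on one side and, on the other, to a carbon bearing the isopropyl group. In `O=[C:7]=[CH:4]C(F)(F)F` the ketene carbon C7 is double-bonded to its oxygen and to C4, and C4 carries one hydrogen and the trifluoromethyl group. The step drawn here, read from left to right, is a [2+2] cycloaddition of two ketenes to a 4-alkylidene beta-lactone (the diketene type). In the product `CC(C)/C=[C:8]1/[O:5][C:7](=O)[C@@H:4]1C(F)(F)F`, C4, C7, O5 and C8 make up a four-membered ring. Two bonds form: C4-C8 and C7-O5. C4-C7 drops to a single bond, and C8-O5 drops to a single bond. C7 keeps its own oxygen as a carbonyl group, and C8 keeps its double bond to the carbon bearing the isopropyl group, now outside the ring. The trifluoromethyl group stays on C4.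

These structures fix the atoms and leave the energies open. The saddle point of this step and the minima on both sides were optimised at B3LYP-D3(BJ)/def2-SVP, and each other level named below is a single point on those geometries. How high is the barrier, what is the reaction energy, and what does each other level do to the barrier? Unless something else is named, an energy here is an electronic energy at B3LYP-D3(BJ)/def2-SVP in the gas phase, and a barrier is counted from the separated molecules. The computed shift for a change of basis set comes first: set against B3LYP-D3(BJ)/def2-SVP, B3LYP-D3(BJ)/def2-TZVP//B3LYP-D3(BJ)/def2-SVP raises the barrier, counted from the separated molecules, by 4.8 kcal/mol, both in electronic energy in the gas phase. Next comes a change of functional on the same basis set: set against B3LYP-D3(BJ)/def2-SVP, PBE0-D3(BJ)/def2-SVP//B3LYP-D3(BJ)/def2-SVP lowers the barrier, counted from the separated molecules, by 2.7 kcal/mol, both in electronic energy in the gas phase. The two remaining levels share one functional and differ in basis set. For the first of them, set against B3LYP-D3(BJ)/def2-SVP, ωB97X-D/6-311+G(d,p)//B3LYP-D3(BJ)/def2-SVP raises the barrier, counted from the separated molecules, by 5.4 kcal/mol, both in electronic energy in the gas phase. For the second, set against B3LYP-D3(BJ)/def2-SVP, ωB97X-D/def2-TZVP//B3LYP-D3(BJ)/def2-SVP raises the barrier, counted from the separated molecules, by 6.3 kcal/mol, both in electronic energy in the gas phase. Now the barriers themselves, in the same order of levels. In the calculation, on the geometries optimised at B3LYP-D3(BJ)/def2-SVP, the saddle point's and those of the minima on both sides, the barrier in electronic energy above the separated molecules in the gas phase comes to 26.0 kcal/mol at B3LYP-D3(BJ)/def2-SVP, 30.8 kcal/mol at B3LYP-D3(BJ)/def2-TZVP, 23.2 kcal/mol at PBE0-D3(BJ)/def2-SVP, 31.4 kcal/mol at ωB97X-D/6-311+G(d,p) and 32.2 kcal/mol at ωB97X-D/def2-TZVP.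

The remaining question concerns the two ends of the step, the separate ketenes and the separate product, taken at the same five levels in the same order. The geometry's own level gives a reaction energy of -30.2 kcal/mol in electronic energy between the separate, relaxed molecules of the two sides at B3LYP-D3(BJ)/def2-SVP in the gas phase. The change of basis set brings a reaction energy of -22.1 kcal/mol in electronic energy between the separate, relaxed molecules of the two sides at B3LYP-D3(BJ)/def2-TZVP//B3LYP-D3(BJ)/def2-SVP in the gas phase. Then comes a reaction energy of -37.5 kcal/mol in electronic energy between the separate, relaxed molecules of the two sides at PBE0-D3(BJ)/def2-SVP//B3LYP-D3(BJ)/def2-SVP in the gas phase. The next level gives a reaction energy of -28.3 kcal/mol in electronic energy between the separate, relaxed molecules of the two sides at ωB97X-D/6-311+G(d,p)//B3LYP-D3(BJ)/def2-SVP in the gas phase. The final level gives a reaction energy of -28.0 kcal/mol in electronic energy between the separate, relaxed molecules of the two sides at ωB97X-D/def2-TZVP//B3LYP-D3(BJ)/def2-SVP in the gas phase.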